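In `C[N+:6](C)([C@@H:5](c1ccccc1Cl)[CH:4]=[CH2:3])[O-:9]>>C[N:6](C)[O:9][CH2:3]/[CH:4]=[CH:5]/c1ccccc1Cl`, C3-O9 has to be made and C5-N6 has to be broken. The step drawn here, read from left to right, is a [2,3]-Meisenheimer rearrangement of an allylic amine oxide. The reactant, `[CH2:3]=[CH:4][C@H:5](c1ccccc1Cl)[N+:6](C)(C)[O-:9]`, is an amine oxide with formal charges on two neighbouring atoms: N6 bears the positive charge and O9 the negative one. Besides O9, N6 carries two methyl groups and C5. C5 is a stereocentre with one hydrogen, an aromatic ring with a chlorine on the ortho carbon, and the vinyl group, in which C4 is double-bonded to the terminal methylene carbon C3. The atoms run O9, N6, C5, C4, C3 along a chain, and the bond to be made joins its two ends. C4-C5 rises to a double bond, and C3-C4 drops to a single bond. In the product, `C[N:6](C)[O:9][CH2:3]/[CH:4]=[CH:5]/c1ccccc1Cl`, O9 links N6 to the methylene carbon C3, N6 is a neutral amine nitrogen, and C5 bears the aromatic ring and one hydrogen on a trans double bond. Counted from the reactant at its lowest located minimum: electronic energies, gas phase, geometries from B3LYP-D3(BJ)/def2-SVP throughout. This step's barrier reads 15.4 kcal/mol at M06-2X/def2-TZVP and 15.9 kcal/mol at ωB97M-V/def2-TZVP, a move by +0.5 kcal/mol. That move has a median of -1.5 kcal/mol in its class (33 steps computed alike) and runs from -1.9 kcal/mol to +0.2 kcal/mol in eight of ten: this step lies over the upper end of that span. A median move of -1.5 kcal/mol is less than the scatter around it: the allowance counts for more than the median; the barrier at ωB97M-V/def2-TZVP of a next step computed alike is estimated by its barrier at M06-2X/def2-TZVP with the class's median added, give or take 1.7 kcal/mol: eight of ten or more of the counted steps lay inside. Left as it stands, this step's 15.4 kcal/mol at M06-2X/def2-TZVP lies 0.5 kcal/mol from its barrier at ωB97M-V/def2-TZVP; with the median added the sum reads 13.9 kcal/mol and misses by 2.0 kcal/mol: outside the allowance; on this step the median added makes the miss larger, not smaller. This step is itself among the 33 steps counted.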